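`C[C@H:3]1[CH:7]=[C:1](C=O)[CH2:4][C:2]1=[O:6]>>C/[CH:3]=[CH:7]/[C:1](C=O)=[CH2:4].[C-:2]#[O+:6]`

`C[C@H:3]1[CH:7]=[C:1](c2ccc(C#N)cc2)[CH2:4][C:2]1=[O:6]>>C/[CH:3]=[CH:7]/[C:1](c1ccc(C#N)cc1)=[CH2:4].[C-:2]#[O+:6]`

The pair shown is made of two reactions of a single class: from left to right as drawn, a cheletropic loss of carbon monoxide from a cyclic ketone to a diene each time.

The two structures differ at a single position: C1 carries a formyl group in the formyl member and a 4-cyanophenyl group in the 4-cyanophenyl member. The left-hand side of each reaction is one molecule, a five-membered cyclic ketone. Its ring runs from C2 through C3, C7, C1 and C4 back to C2, with C2 as the carbonyl carbon bonded to O6, a methyl group on C3, and a ring double bond between C7 and C1. The right-hand side of each reaction is two molecules: an open-chain diene and carbon monoxide. In both members C3-C2 breaks and C4-C2 breaks, so the ring is gone, and C2 and O6 make up the carbon monoxide. C2-O6, drawn double on the left, is a triple bond on the right. C3-C7 rises to a double bond, C1-C4 rises to a double bond, and C7-C1 drops to a single bond. The changed group sits directly on C1 on both sides, and C1 is an atom whose bonds change. On the left C1 is a ring carbon, separated from C2 by C4; on the right it is an inner carbon of the diene, between C7 and C4. In the 4-cyanophenyl member the cyano group stands further off, at the para position of the benzene ring bonded to C1.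

A difference of 1.0 kcal/mol or less is too close to call; above that, the lower reaction energy is the more negative or less positive one; neither the kind of energy nor the medium changes: each number is an electronic reaction energy in the gas phase; the four numbers rest on the structures optimised at B3LYP-D3(BJ)/def2-SVP; both reaction energies are defined alike: the difference between the separate, relaxed molecules of the two sides, with the left-hand side subtracted.

At B3LYP-D3(BJ)/def2-SVP, 28.5 kcal/mol is computed as the reaction energy of the formyl member, 30.0 kcal/mol as that of the 4-cyanophenyl member; the two differ by 1.5 kcal/mol, with the formyl member the lower.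

At ωB97M-V/def2-TZVP the formyl member shows a reaction energy of 24.5 kcal/mol, the 4-cyanophenyl member one of 24.4 kcal/mol; with a difference of 0.1 kcal/mol no lower member is named.

The difference, the 4-cyanophenyl member's reaction energy less the formyl member's, is what a formal exchange would cost or give: the 4-cyanophenyl member's reaction forwards together with the formyl member's backwards.

The shifts from B3LYP-D3(BJ)/def2-SVP to ωB97M-V/def2-TZVP are -4.0 kcal/mol (the formyl member) and -5.6 kcal/mol (the 4-cyanophenyl member); the difference reads +1.5 kcal/mol at B3LYP-D3(BJ)/def2-SVP and -0.1 kcal/mol at ωB97M-V/def2-TZVP and so changes by 1.6 kcal/mol.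

In this class, where 320 pairs of 264 reactions are counted, the median sizes are 4.5 kcal/mol for the shift of a reaction energy and 0.5 kcal/mol for the change of a difference; in eight pairs out of ten the change stays at 1.1 kcal/mol or less; ranking is possible at B3LYP-D3(BJ)/def2-SVP for 192 pairs: at ωB97M-V/def2-TZVP the ranking comes out the same in 148, opposite in none, too close to call in 44; this pair is part of that count.

For one more pair from the class, carry the difference at B3LYP-D3(BJ)/def2-SVP over unchanged; eight times out of ten the difference at ωB97M-V/def2-TZVP lies within 1.1 kcal/mol of that; the ranking is kept in 148 of 192 ranked pairs; one reaction energy alone shifts by 4.5 kcal/mol in the median, at least double the 0.5 kcal/mol of a difference; the counts compare one setting with the other and give no verdict on either level.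

The rule, applied to this pair, misses by 1.6 kcal/mol, outside the 1.1 kcal/mol allowed; the ranking that can be given at B3LYP-D3(BJ)/def2-SVP, with the formyl member lower, is too close to call at ωB97M-V/def2-TZVP.

How often such an estimate holds was counted on some computed cases of the class; for further cases it may hold less often.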